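Start with the ring of five reacting atoms at the saddle point, the ring in which the bonds of this step change, and read it off the reaction as drawn: `Cl[C:3]#[N+:7][O-:8].CO[C@H](C)[CH:5]=[O:1]>>CO[C@H](C)[C@H:5]1[O:8][N:7]=[C:3](Cl)[O:1]1`. The step drawn here, read from left to right, is a 1,3-dipolar cycloaddition of a nitrile oxide to a carbonyl group.

What are the two molecules? The first is the nitrile oxide. Read it from the chlorine: the chlorine sits on C3, C3 is joined to N7 by a triple bond, and N7 is joined to O8 by a single bond. N7 carries a formal plus charge and O8 a formal minus charge. C3, N7 and O8 are the three atoms that this molecule brings to the ring.

The second molecule is an aldehyde. C5 carries one hydrogen and is joined to O1 by a double bond, and these two atoms are what the aldehyde brings. The remaining bond at C5 leads to a stereocentre, a carbon that bears a methoxy group, a methyl group and a hydrogen. This stereocentre lies outside the reacting atoms, and you see it drawn with the same configuration on both sides of the arrow.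

Which bonds change? Two new bonds form: C3-O1 joins the carbon of the nitrile oxide to the oxygen of the aldehyde, and O8-C5 joins the oxygen of the nitrile oxide to the carbon of the aldehyde. O1-C5, double in the aldehyde, drops to a single bond. C3-N7, triple in the nitrile oxide, is drawn as a double bond in the product. O8-N7 is drawn as a single bond on both sides.

What is new in the product? A ring runs through C5, O8, N7, C3 and O1, and N7 and O8 carry no formal charge in it. C3 now bears the chlorine, O1 and the double bond to N7. C5 bears its hydrogen, O1, O8 and the side chain with the methoxy group, and as drawn it is a new stereocentre.

In this class two molecules meet at the saddle point; level, geometries and harmonic frequencies: B3LYP-D3(BJ)/def2-SVP; ideal gases, 298.15 K, 1 atm each; barriers count from the separated molecules. Added here are the changes in zero-point energy and thermal enthalpy and the entropy term, which is minus the temperature times the change in entropy. This reaction's barrier: 6.1 kcal/mol in electronic energy, 20.9 kcal/mol in free energy; the correction is +14.8 kcal/mol. Two molecules become one unit at the saddle point, so free motion turns into vibration: the entropy term alone comes to +14.6 kcal/mol. 47 reactions counted for the class: a median correction of +13.7 kcal/mol, four in five between +12.7 kcal/mol and +14.8 kcal/mol; here it lies at the upper end of that range. What to try on a further reaction of the class: add 13.7 kcal/mol, allow a margin of 1.1 kcal/mol; at least four cases in five stayed inside that. This reaction's own sum, 19.8 kcal/mol, misses the computed 20.9 kcal/mol by 1.1 kcal/mol: inside the margin.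

How often such an estimate holds was counted on some computed cases of the class; for further cases it may hold less often.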